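`CC(=O)[N-:6][N+:8](C)=[CH2:4].COC(=O)O[CH:5]=[CH2:3]`

The bonds on my list are C4-C5 and N6-C3, both to be made, and C4-N8 and C5-C3, both to be taken down in order, in this reaction: `CC(=O)[N-:6][N+:8](C)=[CH2:4].COC(=O)O[CH:5]=[CH2:3]>>COC(=O)O[C@H:5]1[CH2:4][N:8](C)[N:6](C(C)=O)[CH2:3]1`. As drawn, from left to right, this step is a 1,3-dipolar cycloaddition of an azomethine imine to an alkene. I like to walk along each partner and see what is attached to the atoms that matter. The azomethine imine is a short open chain. C4 is a bare methylene end, carrying two hydrogens and a double bond to N8. N8 carries the formal positive charge and a methyl group, and a single bond joins it to N6. N6 carries the formal negative charge and an acetyl group, and the carbonyl carbon of that acetyl group is bonded directly to N6. The alkene partner is vinyl methyl carbonate. C3 is its methylene end, with two hydrogens and nothing else. C5 bears one hydrogen and an oxygen, and that oxygen is bonded to the carbonyl carbon of the carbonate, which in turn carries a methoxy group.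

Now read across to the product. C4-C5 forms between the methylene end of the imine and the oxygen-bearing alkene carbon. N6-C3 forms between the acylated nitrogen and the methylene end of the alkene. One new bond is therefore carbon to carbon, and the other is carbon to nitrogen. C4-N8 drops to a single bond, and C5-C3 drops to a single bond as well. The product is drawn neutral, with no formal charge on N6 or N8.

The product ring counts five atoms, three carbons and two neighbouring nitrogens. Going round it, C5 stands between the two methylene carbons C4 and C3, N8 is bonded to C4, and N6 is bonded to C3. The methyl group stays on N8 and the acetyl group stays on N6. The methyl carbonate group stays on C5 through its oxygen, and C5 is drawn as a stereocentre with one hydrogen. The transition state linking the two ends of this path has the endo shape.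

How far a bond has come means the share that it has made of its change in Wiberg bond order between the path's two ends; energies are electronic, at B3LYP-D3(BJ)/def2-SVP, in the gas phase, counted from the complex of the two partners. 9.3 kcal/mol up to the saddle point, -40.3 kcal/mol from end to end of the path. The saddle point has C4-C5 at 2.21 Å (bond order 0.35) and N6-C3 at 2.24 Å (bond order 0.30). 32%: so far, on the mean, the two forming bonds have come at the saddle point; over 120 steps of the class, computed alike, the median is 31%, and the middle eight tenths run from 27% to 34%: this step lies inside that span. Of these steps the half with a reaction energy of -37.5 kcal/mol or under has its saddle points at a median of 31%, the other half at 32%: in this class the two halves do not part clearly; this step is of the more downhill half. The 87 classes computed alike, cut in three by their median reaction energies: in the most downhill third (-107.9 kcal/mol to -31.5 kcal/mol) the classes' saddle points lie at a median of 27%, in the middle third at 39%, in the third at the uphill end (-9.5 kcal/mol to +39.7 kcal/mol) at 51%; this step's class, at -37.5 kcal/mol, is of the first third; for related steps textbooks know this direction, the more downhill the earlier the saddle point, as the Hammond postulate.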